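In `[N-:2]=[N+:6]=[O:7].COC(=O)C1=CC(=O)[CH:1]=[CH:4]C1=O>>COC(=O)C1=CC(=O)[C@@H:1]2[O:7][N:6]=[N:2][C@@H:4]2C1=O`, the reacting carbons C1 and C4 each carry one hydrogen and each sit next to a ring carbonyl. As drawn, from left to right, this step is a 1,3-dipolar cycloaddition of nitrous oxide to an alkene. The alkene partner is a six-membered ring with two ketone carbonyls set opposite each other and two carbon-carbon double bonds between them. C1 and C4 make up one of those double bonds. The other double bond carries a methyl ester group on one of its carbons and one hydrogen on the other. Going round the ring, the carbonyl beside C4 is bonded to the ester-bearing carbon, while the carbonyl beside C1 is bonded to the carbon with the hydrogen. Nitrous oxide is drawn as a chain of three atoms: N2 at one end with the negative formal charge, N6 in the middle with the positive one, and O7 at the other end. O7 goes to C1 and N2 goes to C4, and O7-C1 and N2-C4 are the two bonds that form. C1-C4 drops to a single bond, and O7-N6 drops to a single bond. The new ring runs through C1, O7, N6, N2 and C4, shares C1-C4 with the six-membered ring and holds a nitrogen-nitrogen double bond, with no formal charges left. C1 now bears oxygen and C4 bears nitrogen, and each of them is a stereocentre. On geometries from B3LYP-D3(BJ)/def2-SVP throughout: electronic energies in the gas phase, with barriers from the separated molecules. -5.5 kcal/mol: by so much this step's barrier moves from B3LYP/def2-SVP, 31.2 kcal/mol, to B3LYP-D3(BJ)/def2-SVP, 25.7 kcal/mol. In its class the 284 steps computed alike have a median move of -5.6 kcal/mol; eight of ten are found in the span from -6.5 kcal/mol to -4.7 kcal/mol: this step lies inside that span. The class's median added to the barrier at B3LYP/def2-SVP estimates the barrier at B3LYP-D3(BJ)/def2-SVP for a next step computed alike, 0.9 kcal/mol being the allowance: eight of ten or more of the counted steps lay inside. With no median added, this step's two barriers, 31.2 kcal/mol and 25.7 kcal/mol, are 5.5 kcal/mol apart; after the median is added the sum, 25.6 kcal/mol, stands 0.1 kcal/mol away, within the allowance. This step is itself among the 284 steps counted.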